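In `Fc1ccccc1[C@H:4]1[CH2:5][CH:6]=[N:9]1>>Fc1ccccc1/[CH:4]=[N:9]/[CH:6]=[CH2:5]` exactly one bond has to break, C5-C4, and no bond has to form between atoms that were apart; the other three changes are changes of order among atoms already joined. The reactant `Fc1ccccc1[C@H:4]1[CH2:5][CH:6]=[N:9]1` is a four-membered ring of C4, C5, C6 and N9: C4 is joined to C5, C5 to C6, C6 by a double bond to N9, and N9 by a single bond back to C4. C4 bears the ortho-fluorophenyl group and one hydrogen, C5 is a methylene carbon, and C6 carries one hydrogen. Cutting C5-C4 opens that ring and leaves an open chain in which the four atoms run C4, N9, C6, C5. At both ends of the broken bond the valence is made good inside the chain: N9-C4 rises to a double bond, C5-C6 rises to a double bond, and C6-N9 drops to a single bond. The product `[CH2:5]=[CH:6]/[N:9]=[CH:4]/c1ccccc1F` carries two double bonds linked by the single bond C6-N9, with C5 as a methylene end and the fluorophenyl group on C4. No hydrogen changes its atom in this step: C4 keeps one, C5 two and C6 one. The fluorophenyl ring stands on C4 on both sides of the arrow, and none of its bonds is among those that change. C4 is a stereocentre as drawn in the reactant, and the product has no stereocentre. Both structures are neutral and share one formula, so the step is an isomerisation: nothing enters and nothing leaves. How high is the saddle point between these two structures?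

Each number in a solvent rests on single points at the gas-phase geometries, in electronic energy at B3LYP-D3(BJ)/def2-SVP, and is set against the gas phase; the barrier is counted from the minimum at the reactant end of the path; up to 0.5 kcal/mol counts as about the same. For this ring opening the calculation finds a barrier of 26.7 kcal/mol in the gas phase. In acetonitrile the conductor-like model raises the barrier by 0.3 kcal/mol and SMD raises it by 1.3 kcal/mol: the first counts as about the same as in the gas phase. In toluene the conductor-like model raises the barrier by 0.2 kcal/mol and SMD raises it by 1.0 kcal/mol: the first counts as about the same as in the gas phase. In the conductor-like model the barrier comes out about the same in acetonitrile and in toluene: 0.1 kcal/mol apart. The charges are IAO charges. The labelled atoms are, as drawn, C4, C5 and C6 and N9 of the reactant's ring; at them C5-C4 breaks, C5-C6 and N9-C4 each rise to a double bond, and C6-N9 drops to a single bond. At the transition state the labelled atoms bear about as much charge, signs aside, as at the reactant end of the path. Of every 100 steps computed alike whose labelled atoms bear about as much charge, signs aside, at the transition state, acetonitrile in the conductor-like model lowers the barrier in 51, leaves it about the same in 33 and raises it in 16: this step is one of the 33 with about the same barrier; in SMD acetonitrile raises this step's barrier.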